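The ethoxycarbonyl member is the reaction `[CH:9]#[N+:3][CH2-:6].CCOC(=O)[CH:2]=[C:8](C)C>>CCOC(=O)[C@H:2]1[CH2:6][N:3]=[CH:9][C:8]1(C)C`. Its partner `[CH:9]#[N+:3][CH2-:6]` has N3 between C6, a methylene end, and C9, which bears one hydrogen. The alkene `CCOC(=O)[CH:2]=[C:8](C)C` carries two methyl groups on C8, while C2 bears one hydrogen and the ethoxycarbonyl group. In the phenoxy member the same partner meets the alkene `C[C:8](C)=[CH:2]Oc1ccccc1`, with the same two methyl groups on C8 and a phenoxy group on C2. The one change stands directly on a reacting atom. In both members C6-C2 and C9-C8 form, C8-C2 drops to a single bond, and N3-C9 drops from a triple to a double bond. The product in each case is a five-membered ring.

From the structures the forecaster reasoned that the partner would react through its high-lying occupied orbital, with C6 as a carbanion-like attacking carbon, probably a mistaken choice of end, since C9 is usually held to be this partner's more nucleophilic carbon. It thought an alkene with a low-lying empty orbital would be the best match. The ethoxycarbonyl group should withdraw electron density from the double bond by conjugation, and the forecaster mistakenly thought this would place the biggest coefficient of that empty orbital on C2, where C6 would attack, though such a group places it on the far carbon, C8. The oxygen lone pair of the phenoxy group was expected to donate into the double bond and raise both frontier orbitals. The phenyl ring on oxygen might temper this donation slightly but would not reverse it. Such an alkene would be a poor orbital match for an electron-rich partner, and the forecaster argued that charge built up at C2 would repel C6, but mistook the site, since the oxygen's donation builds up charge at C8. The forecaster concluded that the ethoxycarbonyl member would have the clearly lower barrier, by the margin that would come from swapping an activated alkene for a deactivated one.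

Here the level is ωB97M-V/def2-TZVP//B3LYP-D3(BJ)/def2-SVP in the gas phase, energies are told in electronic energy and a barrier is measured from the separated molecules, save where something else is named. As to the order of the two members, the blind forecast that the ethoxycarbonyl member would have the lower barrier holds: the barrier in electronic energy above the separated molecules at ωB97M-V/def2-TZVP//B3LYP-D3(BJ)/def2-SVP in the gas phase for the ethoxycarbonyl member, 4.9 kcal/mol, is lower than that for the phenoxy member, 12.2 kcal/mol. In the calculation, the barrier in electronic energy above the separated molecules at ωB97M-V/def2-TZVP//B3LYP-D3(BJ)/def2-SVP in the gas phase of the phenoxy member lies 7.3 kcal/mol above that of the ethoxycarbonyl member. The blind forecast of 6.0 kcal/mol for the gap by which the ethoxycarbonyl member would lie below the other, both barriers taken in electronic energy above the separated molecules at ωB97M-V/def2-TZVP//B3LYP-D3(BJ)/def2-SVP in the gas phase, came out 1.3 kcal/mol too small, which counts as a hit.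

By bond order is meant the Wiberg bond order in the IAO basis, by charge the IAO charge, at B3LYP-D3(BJ)/def2-SVP. The transition state is early in both members. The group that differs stands on C2, the atom to look at next. At C2 itself, the charge on C2 at the transition state of the phenoxy member, -0.01 e, is more positive than that at the transition state of the ethoxycarbonyl member, -0.27 e. At the other alkene carbon, the charge on C8 at the transition state of the phenoxy member, 0.01 e, is more negative than that at the transition state of the ethoxycarbonyl member, 0.08 e. The two members are about the same in the mean share of their change in bond order that the two forming bonds have made and the charge on C9, all at the transition state. How evenly do the new bonds C9-C8 and C6-C2 form? The synchronicity at the transition state of the phenoxy member, 0.97, is larger than that at the transition state of the ethoxycarbonyl member, 0.73, and C9-C8 and C6-C2 are about equally far along at the transition state of the phenoxy member. At the end of the step, the reaction energy in electronic energy between the separate, relaxed molecules of the two sides at ωB97M-V/def2-TZVP//B3LYP-D3(BJ)/def2-SVP in the gas phase for the ethoxycarbonyl member, -73.7 kcal/mol, and that for the phenoxy member, -73.9 kcal/mol, are about the same. The barrier in electronic energy above the separated molecules at B3LYP-D3(BJ)/def2-SVP in the gas phase for the phenoxy member, 8.7 kcal/mol, is higher than that for the ethoxycarbonyl member, 2.3 kcal/mol. At C6, the methylene end of the partner, the charge on C6 at the transition state of the ethoxycarbonyl member, -0.21 e, is more positive than that at the transition state of the phenoxy member, -0.25 e. Does the charge on C6 go along with the barrier here?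

In this pair the lower barrier in electronic energy above the separated molecules at ωB97M-V/def2-TZVP//B3LYP-D3(BJ)/def2-SVP in the gas phase goes with the less negative charge on C6 at the transition state.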